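Student: When someone quotes "the barrier" of this reaction, which number do they mean?

Tutor: Let us take it slowly, starting with the drawing: `CO[c:4]1[cH:9][cH:8]oc(=O)[cH:3]1.C[C:1]#[C:5]Br>>CO[C:4]1=[CH:9][C@@H:8]2OC(=O)[C@H:3]1[C:5](Br)=[C:1]2C`. On the pyrone, C3 stands next to the carbonyl carbon and next to C4, which carries the methoxy group. C8 is bonded to the ring oxygen. On the alkyne, C5 carries the bromine and C1 carries the methyl group. The two new bonds are C3-C5 and C8-C1. In the same step C4-C9 rises to a double bond, C3-C4 drops to a single bond, C9-C8 drops to a single bond, and C1-C5 drops from a triple to a double bond.

The step drawn here, read from left to right, is a Diels-Alder reaction of a 2-pyrone with an alkyne.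

So there is one saddle point, and your question splits in two. How high is it? And how far does that height move with the kind of energy, the level and the medium?

We need a convention to begin with: the level is ωB97M-V/def2-TZVP//B3LYP-D3(BJ)/def2-SVP in the gas phase and the energies are given in electronic energy, unless something else is named; a barrier is counted from the separated molecules. On that convention the calculation finds a barrier of 28.7 kcal/mol in electronic energy above the separated molecules at ωB97M-V/def2-TZVP//B3LYP-D3(BJ)/def2-SVP in the gas phase.

Now go through the kinds of energy. Zero-point energy is the vibrational energy that a molecule keeps even in its lowest vibrational state. With it, the step has a barrier of 29.4 kcal/mol in electronic energy with zero-point energy above the separated molecules at ωB97M-V/def2-TZVP//B3LYP-D3(BJ)/def2-SVP in the gas phase. Enthalpy comes next, with a barrier of 29.0 kcal/mol in enthalpy above the separated molecules at ωB97M-V/def2-TZVP//B3LYP-D3(BJ)/def2-SVP in the gas phase. Free energy brings a barrier of 41.4 kcal/mol in free energy (harmonic, 1 atm) above the separated molecules at ωB97M-V/def2-TZVP//B3LYP-D3(BJ)/def2-SVP in the gas phase. The treatment of the low modes is a further choice, and it gives a barrier of 42.1 kcal/mol in free energy (low modes after Grimme, 1 atm) above the separated molecules at ωB97M-V/def2-TZVP//B3LYP-D3(BJ)/def2-SVP in the gas phase. The standard state is one more choice. The harmonic treatment then gives a barrier of 39.5 kcal/mol in free energy (harmonic, 1 M) above the separated molecules at ωB97M-V/def2-TZVP//B3LYP-D3(BJ)/def2-SVP in the gas phase, and the low-mode treatment gives a barrier of 40.2 kcal/mol in free energy (low modes after Grimme, 1 M) above the separated molecules at ωB97M-V/def2-TZVP//B3LYP-D3(BJ)/def2-SVP in the gas phase.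

Next, return to electronic energy and change the level alone. Keeping the structures of the saddle point and of the minima on both sides as B3LYP-D3(BJ)/def2-SVP gave them, the barrier in electronic energy above the separated molecules in the gas phase is 23.2 kcal/mol at B3LYP-D3(BJ)/def2-SVP, 26.3 kcal/mol at M06-2X/6-31G(d), 29.8 kcal/mol at M06-2X/def2-TZVP and 28.7 kcal/mol at ωB97M-V/def2-TZVP. Set against the level of the geometries, in electronic energy in the gas phase, the change from B3LYP-D3(BJ)/def2-SVP to M06-2X/6-31G(d)//B3LYP-D3(BJ)/def2-SVP raises the barrier, counted from the separated molecules, by 3.1 kcal/mol. Likewise, in electronic energy in the gas phase, the change from B3LYP-D3(BJ)/def2-SVP to M06-2X/def2-TZVP//B3LYP-D3(BJ)/def2-SVP raises the barrier, counted from the separated molecules, by 6.6 kcal/mol.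

The medium is the remaining setting. Here, going from the gas phase to a conductor-like polarizable continuum model of acetonitrile at B3LYP-D3(BJ)/def2-SVP, in electronic energy, raises the barrier, counted from the separated molecules, by 1.1 kcal/mol. Next, going from the gas phase to the SMD (solvation model based on density) continuum model of acetonitrile at B3LYP-D3(BJ)/def2-SVP, in electronic energy, moves the barrier, counted from the separated molecules, by 0.6 kcal/mol, which counts as about the same. Then, going from the gas phase to a conductor-like polarizable continuum model of toluene at B3LYP-D3(BJ)/def2-SVP, in electronic energy, moves the barrier, counted from the separated molecules, by 0.6 kcal/mol, which counts as about the same. Finally, going from the gas phase to the SMD (solvation model based on density) continuum model of toluene at B3LYP-D3(BJ)/def2-SVP, in electronic energy, moves the barrier, counted from the separated molecules, by 0.7 kcal/mol, which counts as about the same.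

Where does the step lead? It ends with a reaction energy in electronic energy between the minima at the two ends of the path at ωB97M-V/def2-TZVP//B3LYP-D3(BJ)/def2-SVP in the gas phase that comes to -30.2 kcal/mol. The same path has a reaction energy in electronic energy between the minima at the two ends of the path at B3LYP-D3(BJ)/def2-SVP in the gas phase that comes to -26.8 kcal/mol.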